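`Clc1ccccc1[N:4]=[N+:9]=[N-:2].CS(=O)(=O)[C:8]#[N:6]`

Notes to self on the azide and nitrile series. Read the drawing first. On N4 of `[N-:2]=[N+:9]=[N:4]c1ccccc1Cl` sits a 2-chlorophenyl group, and N4, N9 and N2 make up the azide chain, with N9 in the middle and N2 at the open end. On C8 of `CS(=O)(=O)[C:8]#[N:6]` sits the methylsulfonyl group, and C8 is tied to N6 by a triple bond. That partner is common to all seven members. The whole reaction as drawn for this member is `Clc1ccccc1[N:4]=[N+:9]=[N-:2].CS(=O)(=O)[C:8]#[N:6]>>CS(=O)(=O)[c:8]1[n:4](-c2ccccc2Cl)[n:9][n:2][n:6]1`.

In every member two bonds form, N4-C8 and N2-N6. The product as drawn carries a five-membered ring of one carbon and four nitrogens, with the methylsulfonyl group on the carbon and the varied group on the nitrogen beside it.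

What differs is the group on N4, and nothing else. Six members have a benzene ring on N4, with one group on that ring besides. The seventh, `C[N:4]=[N+:9]=[N-:2]`, has a methyl group there and no ring. Now sort the six by place. The chlorine of `[N-:2]=[N+:9]=[N:4]c1ccccc1Cl` stands one ring bond from the carbon on N4. Three members have their group two ring bonds from that carbon: `[N-]=[N+]=Nc1cccc(Cl)c1`, `[N-]=[N+]=Nc1cccc(C(F)(F)F)c1` and `[N-]=[N+]=Nc1cccc([N+](=O)[O-])c1`. Two have it three ring bonds away: `[N-]=[N+]=Nc1ccc(C(F)(F)F)cc1` and `[N-]=[N+]=Nc1ccc([N+](=O)[O-])cc1`. Sorted by the group itself, that makes two with chlorine, two with trifluoromethyl and two with nitro.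

Open questions for later me. How high is the barrier for each member? Which other quantity moves with it? How far have the two new bonds come at the transition state?

One convention to keep in mind: what follows is electronic energy at ωB97M-V/def2-TZVP on geometries from B3LYP-D3(BJ)/def2-SVP in the gas phase wherever nothing else is named, with each barrier counted from the separated molecules.

I take the reaction energy first, group by group, and leave the barriers until a line has been tried. The chlorine beside the carbon on N4 comes with a reaction energy of -39.5 kcal/mol in electronic energy between the separate, relaxed molecules of the two sides at ωB97M-V/def2-TZVP//B3LYP-D3(BJ)/def2-SVP in the gas phase for the 2-chlorophenyl member. The trifluoromethyl group three ring bonds from that carbon comes with a reaction energy of -36.5 kcal/mol in electronic energy between the separate, relaxed molecules of the two sides at ωB97M-V/def2-TZVP//B3LYP-D3(BJ)/def2-SVP in the gas phase for the 4-(trifluoromethyl)phenyl member. Chlorine two ring bonds away brings a reaction energy of -37.0 kcal/mol in electronic energy between the separate, relaxed molecules of the two sides at ωB97M-V/def2-TZVP//B3LYP-D3(BJ)/def2-SVP in the gas phase for the 3-chlorophenyl member. The nitro group three ring bonds away brings a reaction energy of -35.6 kcal/mol in electronic energy between the separate, relaxed molecules of the two sides at ωB97M-V/def2-TZVP//B3LYP-D3(BJ)/def2-SVP in the gas phase for the 4-nitrophenyl member. Back at two ring bonds, the trifluoromethyl group has a reaction energy of -36.9 kcal/mol in electronic energy between the separate, relaxed molecules of the two sides at ωB97M-V/def2-TZVP//B3LYP-D3(BJ)/def2-SVP in the gas phase for the 3-(trifluoromethyl)phenyl member. The nitro group at that same place has a reaction energy of -36.2 kcal/mol in electronic energy between the separate, relaxed molecules of the two sides at ωB97M-V/def2-TZVP//B3LYP-D3(BJ)/def2-SVP in the gas phase for the 3-nitrophenyl member. The plain methyl group on N4 has a reaction energy of -43.4 kcal/mol in electronic energy between the separate, relaxed molecules of the two sides at ωB97M-V/def2-TZVP//B3LYP-D3(BJ)/def2-SVP in the gas phase for the methyl member.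

All seven values are down now, and the next question is what the barrier does against them. Across the series the barrier in electronic energy above the separated molecules at ωB97M-V/def2-TZVP//B3LYP-D3(BJ)/def2-SVP in the gas phase goes up as the reaction energy in electronic energy between the separate, relaxed molecules of the two sides at ωB97M-V/def2-TZVP//B3LYP-D3(BJ)/def2-SVP in the gas phase goes up. For the line itself, a line through the 7 members gives the barrier in electronic energy above the separated molecules at ωB97M-V/def2-TZVP//B3LYP-D3(BJ)/def2-SVP in the gas phase a slope of 0.6 kcal/mol per kcal/mol against the reaction energy in electronic energy between the separate, relaxed molecules of the two sides at ωB97M-V/def2-TZVP//B3LYP-D3(BJ)/def2-SVP in the gas phase, with r squared 0.76 and a scatter of 0.9 kcal/mol.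

Now a test of that line: take one member out, draw the line through the others, and place the missing member from it. The member to take out is the one with the methyl group on N4. A line against the reaction energy in electronic energy between the separate, relaxed molecules of the two sides at ωB97M-V/def2-TZVP//B3LYP-D3(BJ)/def2-SVP in the gas phase that was fitted without the methyl member puts the barrier in electronic energy above the separated molecules at ωB97M-V/def2-TZVP//B3LYP-D3(BJ)/def2-SVP in the gas phase of that member at 9.2 kcal/mol, which came out 5.0 kcal/mol too low.

How high is each barrier, then? In rising order of the barrier in electronic energy above the separated molecules at ωB97M-V/def2-TZVP//B3LYP-D3(BJ)/def2-SVP in the gas phase: the 2-chlorophenyl member, 13.6 kcal/mol, and the methyl member, 14.1 kcal/mol, about the same; the 3-(trifluoromethyl)phenyl member, 17.5 kcal/mol, and the 3-chlorophenyl member, 17.6 kcal/mol, and the 3-nitrophenyl member, 17.7 kcal/mol, and the 4-(trifluoromethyl)phenyl member, 17.8 kcal/mol, and the 4-nitrophenyl member, 18.1 kcal/mol, about the same. Across the seven, the calculation has a range of 4.5 kcal/mol between the lowest and the highest value of the barrier in electronic energy above the separated molecules at ωB97M-V/def2-TZVP//B3LYP-D3(BJ)/def2-SVP in the gas phase in the series.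

Does the reaction energy go along with the barrier here, pair by pair?

Among the seven members, in every pair that differs in both, the lower barrier in electronic energy above the separated molecules at ωB97M-V/def2-TZVP//B3LYP-D3(BJ)/def2-SVP in the gas phase goes with the lower reaction energy between the separate, relaxed molecules of the two sides.

Now the N4-C8 distance at the transition state. The optimised structures have an N4-C8 distance of 1.85 Å at the transition state of the methyl member and an N4-C8 distance of 1.85 Å at the transition state of the 2-chlorophenyl member. The three members with their group two ring bonds from the carbon on N4 have an N4-C8 distance of 1.88 Å at the transition state of the 3-chlorophenyl member, an N4-C8 distance of 1.88 Å at the transition state of the 3-(trifluoromethyl)phenyl member and an N4-C8 distance of 1.88 Å at the transition state of the 3-nitrophenyl member. The two with their group three ring bonds away have an N4-C8 distance of 1.88 Å at the transition state of the 4-(trifluoromethyl)phenyl member and an N4-C8 distance of 1.89 Å at the transition state of the 4-nitrophenyl member.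

A note before the bond orders: the bond orders are of Wiberg's kind, in the IAO basis, at B3LYP-D3(BJ)/def2-SVP. How far have N4-C8 and N2-N6 come at the transition state? N4-C8 has made 34% of its change in bond order at the transition state of the methyl member, and N2-N6 has made 18% of its change in bond order. N4-C8 has made 35% of its change in bond order at the transition state of the 2-chlorophenyl member, and N2-N6 has made 20% of its change in bond order. N4-C8 has made 34% of its change in bond order at the transition state of the 4-nitrophenyl member, and N2-N6 has made 24% of its change in bond order. The transition state is early in all seven members.

Last question: how evenly do the two forming bonds change? The computed structures give a synchronicity of 0.70 at the transition state of the methyl member, a synchronicity of 0.74 at the transition state of the 2-chlorophenyl member and a synchronicity of 0.79 at the transition state of the 3-chlorophenyl member. The two members with a trifluoromethyl group have a synchronicity of 0.80 at the transition state of the 3-(trifluoromethyl)phenyl member and a synchronicity of 0.80 at the transition state of the 4-(trifluoromethyl)phenyl member. The two members with a nitro group have a synchronicity of 0.80 at the transition state of the 3-nitrophenyl member and a synchronicity of 0.82 at the transition state of the 4-nitrophenyl member.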